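A: On seeing `[CH2:5]=[CH:7][CH2:9][O:1][c:6]1[cH:3][cH:10][cH:12][cH:8][c:11]1[N+](=O)[O-]` and `C=CC[C@@H]1C=CC=C([N+](=O)[O-])C1=O`, the forecaster thought of an allyl group that would migrate from the ether oxygen to a ring carbon through a cyclic transition state.

B: Let me read the drawing. O1 sits on C6 and carries the allyl chain C9, C7, C5. The nitro group sits on C11, the neighbour of C6 on one side. On the other side of C6 is C3, which bears a hydrogen.

A: Yes. O1-C9 breaks and C3-C5 forms. The six atoms O1, C6, C3, C5, C7 and C9 make the ring of the transition state, a chair.

B: What did the forecaster make of the cost?

A: The forecaster reasoned that the partial loss of the ring's stabilisation should dominate the barrier. It reasoned that the nitro group would draw density from O1 and would therefore weaken the help that O1 might give in letting C9 go. The forecaster concluded that the nitro group should leave the barrier unchanged or push it up slightly.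

B: And the geometry?

A: The forecaster pictured both changing bonds as lying between their values in reactant and product, with the breaking expected to run slightly in front of the forming. The forecaster inferred that the saddle point should sit in the middle of the path.

B: Then the calculation, starting with the new carbon-carbon bond.

A: The optimised saddle point has C3-C5 at 2.21 Å at the transition state, against C3-C5 at 1.57 Å at the product end of the path. The blind forecast of 2.25 Å for C3-C5 at the transition state was 0.04 Å too long, which counts as a hit.

B: How far has the ether bond stretched?

A: It starts with O1-C9 at 1.44 Å at the reactant end of the path and the saddle point shows O1-C9 at 2.16 Å at the transition state. On that length, the forecast of 1.95 Å for O1-C9 was 0.21 Å too short.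

B: Lengths are one measure. What do the bond orders say?

A: A word on definitions: the bond orders are of Wiberg's kind, in the IAO basis and the charges are IAO charges, at B3LYP-D3(BJ)/def2-SVP. In those terms, O1-C9 stands at 72% of its change in bond order at the transition state, while C3-C5 stands at 39% of its change in bond order.

B: And across both bonds?

A: Here on average the two forming and breaking bonds stand at 55% of their change in bond order. As to where the saddle point lies, the blind forecast that the transition state would be central holds: the saddle point is central.

B: Does the oxygen change its charge on the way?

A: The calculation finds -0.32 e on O1 at the reactant end of the path and -0.42 e on O1 at the transition state.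

B: Now the energy. Which convention?

A: For what comes next, unless something else is named, an energy here is an electronic energy at M06-2X/def2-TZVP on geometries from B3LYP-D3(BJ)/def2-SVP in the gas phase, and a barrier is counted from the minimum at the reactant end of the path. The product lies at a reaction energy of 15.6 kcal/mol in electronic energy between the minima at the two ends of the path at M06-2X/def2-TZVP//B3LYP-D3(BJ)/def2-SVP in the gas phase.

B: How high is the climb to the chair?

A: The computed path has a barrier of 40.2 kcal/mol in electronic energy above the minimum at the reactant end of the path at M06-2X/def2-TZVP//B3LYP-D3(BJ)/def2-SVP in the gas phase. The blind forecast of 31.0 kcal/mol for the barrier in electronic energy above the minimum at the reactant end of the path at M06-2X/def2-TZVP//B3LYP-D3(BJ)/def2-SVP in the gas phase was 9.2 kcal/mol too low.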